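Two groups sit on the reacting atoms in the reaction as drawn, `COc1ccc([C:1]2=[C:2](C#N)[C@@H:4]3O[C@H:3]2[CH:7]=[CH:9]3)cc1>>COc1ccc(-[c:1]2[c:2](C#N)[cH:4]o[cH:3]2)cc1.[CH:9]#[CH:7]`: a para-methoxyphenyl group on C1 and a cyano group on C2. As drawn, from left to right, this step is a retro-Diels-Alder loss of an alkyne from a 7-oxanorbornadiene to a furan.

The reactant, `COc1ccc([C:1]2=[C:2](C#N)[C@H:4]3[CH:9]=[CH:7][C@@H:3]2O3)cc1`, is a bicycle of seven ring atoms: six carbons and one oxygen. C3 and C4 are its bridgehead carbons. Each bears one hydrogen, and the oxygen joins them as a one-atom bridge. Two two-carbon links also run between these bridgeheads. One is the substituted double bond C2-C1, with C2 attached to C4 and C1 attached to C3. The other is the double bond C7-C9, with C9 attached to C4 and C7 attached to C3; C7 and C9 each bear one hydrogen and no other group. A six-membered carbocycle runs through C1, C2, C4, C9, C7 and C3, and the oxygen divides it into two five-membered rings, one through each link. The bridgeheads have different neighbours: C4 stands next to the cyano-bearing C2, and C3 next to the aryl-bearing C1.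

Two bonds break in this step: C4-C9 and C3-C7, the single bonds that tie the unsubstituted link to the bridgeheads. C7 and C9 leave as acetylene, `[CH:9]#[CH:7]`, and C7-C9 becomes its triple bond. In the ring that stays, C4-C2 rises to a double bond, as does C1-C3, and C2-C1 drops to a single bond. The oxygen keeps its bonds to C3 and C4, and the other product, `COc1ccc(-c2cocc2C#N)cc1`, is a furan with the aryl group and the cyano group on adjacent carbons.

Gas phase, electronic energies, barriers from the reactant at its lowest located minimum; the geometries come from B3LYP-D3(BJ)/def2-SVP. +3.6 kcal/mol: by so much this step's barrier moves from B3LYP-D3(BJ)/def2-SVP, 40.4 kcal/mol, to ωB97M-V/def2-TZVP, 44.0 kcal/mol. Eight of ten of the 153 steps of its class computed alike show a move between +3.9 kcal/mol and +7.1 kcal/mol, with a median of +5.4 kcal/mol: this step lies under the lower end of that span. What to allow for on a next step of this class computed alike: 1.7 kcal/mol around the barrier at B3LYP-D3(BJ)/def2-SVP with the class's median added, as in eight of ten or more of these steps. Tried on this step: 45.8 kcal/mol expected, 44.0 kcal/mol found at ωB97M-V/def2-TZVP: off by 1.8 kcal/mol, outside the allowance.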